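`C[C:5](=[O:2])[O:6][C@@H:7](C#N)[CH2:8]C(F)(F)F`

A: Start at C7. It carries the cyano group and the ester oxygen O6. Its neighbour C8 carries the trifluoromethyl group and the hydrogen H8. The carbonyl oxygen O2 is bonded to C5, the carbonyl carbon, which also bears a methyl group.

B: And the step as drawn?

A: The reaction is `C[C:5](=[O:2])[O:6][C@@H:7](C#N)[CH2:8]C(F)(F)F>>C[C:5]([OH:2])=[O:6].N#C/[CH:7]=[CH:8]\C(F)(F)F`.

A: As drawn, from left to right, this step is an ester pyrolysis (syn elimination of an acid from a carboxylic or carbonic ester).

B: Which bonds does that touch?

A: H8-O2 forms, while H8-C8 and C7-O6 break. In the same step C8-C7 rises to a double bond, O6-C5 rises to a double bond and C5-O2 drops to a single bond. The reacting atoms form a ring of six atoms at the transition state.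

B: What would one expect for the barrier from the structures alone?

A: The forecaster pictured positive character developing at C7. It expected the cyano group to destabilize that character and raise the barrier. The forecaster reasoned that the trifluoromethyl group would make H8 more acidic and assist the transfer to O2. It expected this to pull the barrier back down. It judged that the two effects would roughly offset each other.

B: And for the energy of the whole step?

A: The forecaster reasoned that a carbon-oxygen bond and a carbon-hydrogen bond would be traded for a carbon-carbon pi bond and an oxygen-hydrogen bond. It expected an uphill step in electronic energy.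

B: So how high is the saddle point?

A: Here the level is ωB97M-V/def2-TZVP//B3LYP-D3(BJ)/def2-SVP in the gas phase, energies are told in electronic energy and a barrier is measured from the reactant at its lowest located minimum, save where something else is named. The calculation gives a barrier of 51.2 kcal/mol at ωB97M-V/def2-TZVP//B3LYP-D3(BJ)/def2-SVP in the gas phase, in electronic energy, above the reactant at its lowest located minimum. The blind forecast of 47.0 kcal/mol for the barrier in electronic energy above the reactant at its lowest located minimum at ωB97M-V/def2-TZVP//B3LYP-D3(BJ)/def2-SVP in the gas phase lies 4.2 kcal/mol under the calculated value.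

B: From which other point can the count start?

A: A second starting point gives a barrier of 50.6 kcal/mol at ωB97M-V/def2-TZVP//B3LYP-D3(BJ)/def2-SVP in the gas phase, in electronic energy, above the minimum at the reactant end of the path.

B: What do other methods give on the same structures?

A: Keeping the structures of the saddle point and of the minima on both sides as B3LYP-D3(BJ)/def2-SVP gave them, the barrier in electronic energy above the reactant at its lowest located minimum in the gas phase is 46.6 kcal/mol at B3LYP-D3(BJ)/def2-SVP, 46.5 kcal/mol at B3LYP-D3(BJ)/def2-TZVP, 55.8 kcal/mol at M06-2X/6-31G(d) and 51.2 kcal/mol at ωB97M-V/def2-TZVP.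

B: Measured against the level that made the geometries, what moves?

A: From B3LYP-D3(BJ)/def2-SVP to B3LYP-D3(BJ)/def2-TZVP//B3LYP-D3(BJ)/def2-SVP the barrier, counted from the reactant at its lowest located minimum, moves by 0.1 kcal/mol: the two values count as about the same; both barriers are in electronic energy in the gas phase. From B3LYP-D3(BJ)/def2-SVP to M06-2X/6-31G(d)//B3LYP-D3(BJ)/def2-SVP the barrier, counted from the reactant at its lowest located minimum, rises by 9.2 kcal/mol; both barriers are in electronic energy in the gas phase.

B: Where does the step lead?

A: The step has an 11.5 kcal/mol reaction energy at ωB97M-V/def2-TZVP//B3LYP-D3(BJ)/def2-SVP in the gas phase, in electronic energy, between the minima at the two ends of the path. It also has a 10.3 kcal/mol reaction energy at B3LYP-D3(BJ)/def2-SVP in the gas phase, in electronic energy, between the minima at the two ends of the path. The calculation adds an 18.3 kcal/mol reaction energy at ωB97M-V/def2-TZVP//B3LYP-D3(BJ)/def2-SVP in the gas phase, in electronic energy, between the separate, relaxed molecules of the two sides. The blind forecast of 14.0 kcal/mol for the reaction energy in electronic energy between the separate, relaxed molecules of the two sides at ωB97M-V/def2-TZVP//B3LYP-D3(BJ)/def2-SVP in the gas phase lies 4.3 kcal/mol under the calculated value.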